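At the reactant end of the path, before any bond has started to change, there are two separate molecules, and the reaction as drawn joins them into one: `CC(=O)[N-:4][N+:8](C)=[CH2:7].CC(=O)N[CH:5]=[CH2:6]>>CC(=O)N[C@H:5]1[N:4](C(C)=O)[N:8](C)[CH2:7][CH2:6]1`. As drawn, from left to right, this step is a 1,3-dipolar cycloaddition of an azomethine imine to an alkene.

The azomethine imine `CC(=O)[N-:4][N+:8](C)=[CH2:7]` has a chain of three reacting atoms: N4, N8 and C7. The formal negative charge stands on N4 and the formal positive charge on N8. N4 carries an acetyl group, and its other neighbour is N8. N8 carries a methyl group and is joined to N4 by a single bond and to C7 by a double bond. C7 is a methylene end, with two hydrogens and no other substituent. The alkene `CC(=O)N[CH:5]=[CH2:6]` has its double bond between C5 and C6. C5 carries one hydrogen and the nitrogen of an acetamido group, and that nitrogen holds a hydrogen of its own. C6 is a methylene end with two hydrogens.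

The product `CC(=O)N[C@H:5]1[N:4](C(C)=O)[N:8](C)[CH2:7][CH2:6]1` tells which atoms meet. C7-C6 forms as a new bond and joins the two methylene ends. N4-C5 forms as the other new bond and joins the acylated nitrogen to the carbon that bears the acetamido group. C7-N8 drops to a single bond. C6-C5 drops to a single bond. The bond between the two nitrogens is a single bond on both sides of the arrow, and the two acetyl groups and the methyl group stay on the atoms that carry them in the reactants.

The product has a five-membered ring. Its members, in sequence, are C5, N4, N8, C7 and C6. The formal charges of N4 and N8 are gone: each is now a neutral nitrogen with three single bonds. N4 bears the acetyl group and N8 the methyl group. C5 is bonded to N4, to C6, to the nitrogen of the acetamido group outside the ring and to one hydrogen, and it is the one stereocentre as drawn. C6 and C7 are the two methylene members of the ring. The path between these two ends passes through an exo transition state.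

How far a bond has come means the share that it has made of its change in Wiberg bond order between the path's two ends; energies are electronic, at B3LYP-D3(BJ)/def2-SVP, in the gas phase, counted from the complex of the two partners. The barrier comes to 4.9 kcal/mol, the reaction energy to -43.4 kcal/mol. The saddle point in numbers: C7-C6 2.22 Å (bond order 0.34) and N4-C5 2.55 Å (bond order 0.15). On the mean the two forming bonds have come 24% of their way at the saddle point; the 120 steps of its class computed alike show a median of 31%, eight of ten between 27% and 34%: this step lies under the lower end of that span. Halved at the median of their reaction energies, -37.5 kcal/mol, these steps show a median of 31% at the saddle points of the more downhill half and of 32% in the other half: in this class the two halves do not part clearly; this step is of the more downhill half. Over 87 classes computed alike the classes' saddle points lie at a median of 27% in the most downhill third of the classes, by their median reaction energies (-107.9 kcal/mol to -31.5 kcal/mol), of 39% in the middle third and of 51% in the third at the uphill end (-9.5 kcal/mol to +39.7 kcal/mol); this step's class, at -37.5 kcal/mol, stands in the first third; for related steps textbooks know this direction, the more downhill the earlier the saddle point, as the Hammond postulate.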